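`N#C[C:6]#[N+:9][O-:2].C/[CH:5]=[CH:1]\C#N`

Ring of five atoms where all the bond changes happen: C6, N9, O2, C5, C1, and back to C6. Three of these atoms come from one molecule, two from the other. The whole step, for reference: `N#C[C:6]#[N+:9][O-:2].C/[CH:5]=[CH:1]\C#N>>C[C@@H:5]1[O:2][N:9]=[C:6](C#N)[C@@H:1]1C#N`.

The molecule that brings C6, N9 and O2 is `N#CC#[N+][O-]`, with labels `N#C[C:6]#[N+:9][O-:2]`. Reading along the chain: a cyano group on C6, a triple bond from C6 to N9, and O2 on N9 through a single bond. Formal charges are plus on N9 and minus on O2. C6 has two neighbours, the cyano carbon and N9, and the open ends of the reacting chain are C6 and O2.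

The molecule that brings C1 and C5 is `C/C=C\C#N`, with labels `C/[CH:5]=[CH:1]\C#N`. These two carbons share a double bond. C5 carries the methyl group and one hydrogen; C1 carries a cyano group and one hydrogen. As drawn, the methyl and cyano groups stand on the same side of the double bond. So each molecule has a cyano group directly on a reacting carbon.

Now the step itself. The two ends of the chain join the two ends of the double bond, and two bonds form: C6-C1 forms at one end, O2-C5 forms at the other. C6-N9 drops to a double bond. C1-C5 drops to a single bond.

The product is `C[C@@H]1ON=C(C#N)[C@@H]1C#N`, with labels `C[C@@H:5]1[O:2][N:9]=[C:6](C#N)[C@@H:1]1C#N`. It is a neutral ring of five atoms, running C5, O2, N9, C6, C1, with oxygen and nitrogen as neighbours. The cyano group of the chain stays on C6, now a ring carbon double-bonded to N9. The other cyano group stays on C1, next to C6, so the two cyano groups end up on adjacent ring carbons. The methyl group stays on C5, now bonded to the ring oxygen, and it is cis to the cyano group on C1 as drawn.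

43 reactions that we have computed ourselves make up a card of this reaction's class: each, as drawn, a 1,3-dipolar cycloaddition of a nitrile oxide to an alkene, each with a path that joins its two ends; all of them pair a nitrile oxide with a (Z)-1,2-disubstituted alkene, and vary in the group on the nitrile oxide's carbon and in the (Z) group across the double bond from the methyl group. At ωB97M-V/def2-TZVP//B3LYP-D3(BJ)/def2-SVP in the gas phase, all energies are electronic; a barrier counts from the separated molecules. The card's median barrier is 10.3 kcal/mol, and eight of ten of its barriers lie between 7.0 kcal/mol and 14.9 kcal/mol. Tried on its own members, each left out in turn, the median of the others misses the calculated barrier by 2.7 kcal/mol on the mean; 37% of these estimates lie within two kcal/mol. Left out in its turn, this reaction is given 10.2 kcal/mol. The barrier from the calculation itself is 14.9 kcal/mol. Among the card's barriers this one lies at the upper edge of the span that holds eight of ten. At 4.7 kcal/mol too low, the estimate's miss is larger than the card's mean error of 2.7 kcal/mol. At the saddle point, C6-C1: between 2.18 Å and 2.34 Å in eight of ten of the card's reactions, 2.25 Å by the card's estimate, 2.24 Å in the calculation; O2-C5: between 2.32 Å and 2.65 Å in eight of ten of the card's reactions, 2.48 Å by the card's estimate, 2.25 Å in the calculation. The saddle point is early, judged by how far the bond changes have come.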